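`C=[C:4](/[N:3]=[N:2]/C)[CH:9]=O`

Three atoms, C4, N3 and C9, make up the ring in which the bonds change at the saddle point. In the reactant `C=[C:4](/[N:3]=[N:2]/C)[CH:9]=O` the carbon C4 carries a terminal methylene group, the formyl carbon C9 and the azo nitrogen N3, which is doubly bonded to N2; N2 bears a methyl group. The step moves the formyl group from carbon to the neighbouring nitrogen. C4-C9 breaks and C9-N3 forms, both in the same step, while C9 keeps its hydrogen and its oxygen throughout. The product `C=[C-:4]/[N+:3](=[N:2]/C)[CH:9]=O` is drawn with a formal negative charge on C4, now bonded only to the methylene carbon and to N3, and with a formal positive charge on N3, which holds C4, C9 and the double bond to N2. A neutral molecule without formal charges thus passes into a neutral one with two formal charges on adjacent atoms.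

The saddle point and the minima on both sides of it were optimised at B3LYP-D3(BJ)/def2-SVP; every other level enters as a single point on those geometries. Two questions are open. How high is the barrier of this formyl shift at the level of the geometries? By how much does the number move when the level is changed?

One convention comes before the energies: unless something else is named, an energy here is an electronic energy at B3LYP-D3(BJ)/def2-SVP in the gas phase, and a barrier is counted from the minimum at the reactant end of the path. For the formyl shift, on the geometries optimised at B3LYP-D3(BJ)/def2-SVP, the saddle point's and those of the minima on both sides, the barrier in electronic energy above the minimum at the reactant end of the path in the gas phase comes to 56.6 kcal/mol at B3LYP-D3(BJ)/def2-SVP, 56.5 kcal/mol at B3LYP/def2-SVP and 62.7 kcal/mol at ωB97M-V/def2-TZVP.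

The reaction energies are taken in the same order of levels. The level of the geometries yields a reaction energy in electronic energy between the minima at the two ends of the path at B3LYP-D3(BJ)/def2-SVP in the gas phase that comes to 47.4 kcal/mol. The second level gives a reaction energy in electronic energy between the minima at the two ends of the path at B3LYP/def2-SVP//B3LYP-D3(BJ)/def2-SVP in the gas phase that comes to 47.7 kcal/mol. The third level returns a reaction energy in electronic energy between the minima at the two ends of the path at ωB97M-V/def2-TZVP//B3LYP-D3(BJ)/def2-SVP in the gas phase that comes to 54.9 kcal/mol.

The shifts of the barrier against the level of the geometries remain. For the second level, set against B3LYP-D3(BJ)/def2-SVP, B3LYP/def2-SVP//B3LYP-D3(BJ)/def2-SVP moves the barrier, counted from the minimum at the reactant end of the path, by 0.1 kcal/mol, which counts as about the same, both in electronic energy in the gas phase. For the third, set against B3LYP-D3(BJ)/def2-SVP, ωB97M-V/def2-TZVP//B3LYP-D3(BJ)/def2-SVP raises the barrier, counted from the minimum at the reactant end of the path, by 6.1 kcal/mol, both in electronic energy in the gas phase.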